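`C/[N:2]=[N+:9](\C)[N-:6]C(=O)C(F)(F)F.Cl[C:1]#[CH:7]>>C[N:2]1[N:9](C)[N:6](C(=O)C(F)(F)F)[CH:7]=[C:1]1Cl`

`COC(=O)C[N-:6]/[N+:9](C)=[N:2]/C.Cl[C:1]#[CH:7]>>COC(=O)C[N:6]1[N:9](C)[N:2](C)[C:1](Cl)=[CH:7]1`

The pair shown is made of two reactions of a single class: from left to right as drawn, a 1,3-dipolar cycloaddition of an azimine to an alkyne each time.

One change between the two: the group on N6. In the trifluoroacetyl member, N6 carries a carbonyl carbon directly, and that carbon bears the trifluoromethyl group. In the (methoxycarbonyl)methyl member, N6 carries a methylene carbon, and the methyl ester sits on that methylene, so its carbonyl carbon is one atom away from N6.

Left-hand side of each reaction: the azimine chain N2, N9, N6, with a positive charge on N9 and a negative charge on N6, plus the alkyne, with chlorine on C1 and hydrogen on C7. Right-hand side: one neutral five-membered ring, running N2, N9, N6, C7, C1.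

Bonds, for both members: N2-C1 forms and N6-C7 forms. N2-N9 drops to a single bond. C1-C7, triple on the left, is a double bond on the right. No pair of atoms bonded on the left ends up unbonded on the right.

The changed group stands on N6 on both sides, so it sits directly on an atom whose bonds change, and on the right that atom is the ring nitrogen bonded to C7.

Both reaction energies are defined alike: the difference between the separate, relaxed molecules of the two sides, with the left-hand side subtracted; lower means further towards the negative; at 1.0 kcal/mol or less apart, two reaction energies are too close to call; in the solvent model no structure is relaxed again: reactants and products stand as optimised in the gas phase; neither the kind of energy nor the level changes: each number is an electronic reaction energy at B3LYP-D3(BJ)/def2-SVP.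

In the gas phase, -69.6 kcal/mol is computed as the reaction energy of the trifluoroacetyl member, -59.4 kcal/mol as that of the (methoxycarbonyl)methyl member; the two differ by 10.2 kcal/mol, with the trifluoroacetyl member the lower.

The trifluoroacetyl member has a reaction energy of -60.8 kcal/mol in a conductor-like polarizable continuum model of acetonitrile, the (methoxycarbonyl)methyl member one of -54.5 kcal/mol, so that the trifluoroacetyl member lies 6.3 kcal/mol lower.

On paper, the (methoxycarbonyl)methyl member's reaction forwards and the trifluoroacetyl member's backwards add up to an exchange, whose energy is the (methoxycarbonyl)methyl member's reaction energy less the trifluoroacetyl member's.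

The step from the gas phase to the conductor-like model of acetonitrile changes the reaction energy of the trifluoroacetyl member by +8.8 kcal/mol and that of the (methoxycarbonyl)methyl member by +4.9 kcal/mol; with its sign, the difference is +10.2 kcal/mol before and +6.3 kcal/mol after the change, 3.9 kcal/mol apart.

From 377 reactions of this class 570 pairs were formed and counted: a reaction energy shifts by 6.7 kcal/mol in the median, a difference by 1.4 kcal/mol (sizes only); eight in ten differences change by 3.1 kcal/mol at most; 447 pairs can be ranked in the gas phase, and in the conductor-like model of acetonitrile the ranking is unchanged in 399, reversed in 4 and lost, as too close, in 44; that count includes this pair.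

For one more pair from the class, the difference in the conductor-like model of acetonitrile can be put equal to the one in the gas phase, a rule that is off by 3.1 kcal/mol or less eight times out of ten; of the 447 ranked pairs the ranking survives in 399; one reaction energy alone shifts by 6.7 kcal/mol in the median, at least double the 1.4 kcal/mol of a difference; the counts compare one setting with the other and give no verdict on the continuum model.

This pair's own difference changes by 3.9 kcal/mol between the two settings, outside the rule's 3.1 kcal/mol; in the gas phase as in the conductor-like model of acetonitrile, the lower reaction energy belongs to the trifluoroacetyl member.

How often such an estimate holds was counted on some computed cases of the class; for further cases it may hold less often.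

The gas-phase reaction energies are better taken from ωB97M-V/def2-TZVP, which on the same geometries gives -66.9 kcal/mol for the trifluoroacetyl member and -57.4 kcal/mol for the (methoxycarbonyl)methyl member.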